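What exactly reacts with what? `Cl[C:1]1=[CH:4][CH:9]=[CH:6]C1.Fc1ccc([CH:5]=[O:2])cc1>>Fc1ccc([C@H:5]2[C@H:6]3C[C@:1](Cl)([CH:4]=[CH:9]3)[O:2]2)cc1` Read the left side with care. The chlorinated molecule is a five-membered ring: chlorine sits on C1, C1 is double-bonded to C4, C9 is double-bonded to C6, and a methylene group links C6 back to C1. In the other molecule, C5 is the aldehyde carbon, double-bonded to O2 and attached to a benzene ring that carries fluorine in the para position. So chlorine stands directly on one reacting atom and the fluorinated ring directly on another, while C6 bears a hydrogen and no substituent.

What has to change? Comparing the two sides, two bonds form: C6-C5 and C1-O2. C5-O2 drops to a single bond. C4-C1 drops to a single bond, C6-C9 drops to a single bond, and C9-C4 rises to a double bond. As drawn, from left to right, this step is a hetero-Diels-Alder reaction of a diene with a heterodienophile.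

The drawing says what changes. It leaves two questions open: how high is the barrier, and how far does that height depend on the level of theory? A sceptic asks where the structures come from. The saddle point and the minima on both sides were optimised at B3LYP-D3(BJ)/def2-SVP, and at that saddle point the reacting atoms form a ring of six atoms, with an exo shape. Every other level is a single point on those structures.

Which energy serves as the yardstick? What follows is electronic energy at B3LYP-D3(BJ)/def2-SVP in the gas phase, with each barrier counted from the separated molecules, wherever nothing else is named.

Take the basis set alone to begin with: what does changing it do to the barrier? With B3LYP-D3(BJ)/def2-SVP as the reference, B3LYP-D3(BJ)/def2-TZVP//B3LYP-D3(BJ)/def2-SVP gives a barrier, counted from the separated molecules, that is 3.7 kcal/mol higher, in electronic energy in the gas phase. What happens with a different functional and a different basis set at once? With B3LYP-D3(BJ)/def2-SVP as the reference, M06-2X/6-311+G(d,p)//B3LYP-D3(BJ)/def2-SVP gives a barrier, counted from the separated molecules, that is 1.9 kcal/mol higher, in electronic energy in the gas phase. And with a third functional on that same basis set? With B3LYP-D3(BJ)/def2-SVP as the reference, ωB97X-D/6-311+G(d,p)//B3LYP-D3(BJ)/def2-SVP gives a barrier, counted from the separated molecules, that is 3.7 kcal/mol higher, in electronic energy in the gas phase.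

Those are differences, and a reader still needs the heights. How high is the saddle point at each level? The barrier in electronic energy above the separated molecules in the gas phase, always with the saddle point and the minima on both sides as optimised at B3LYP-D3(BJ)/def2-SVP, comes to 18.8 kcal/mol at B3LYP-D3(BJ)/def2-SVP, 22.5 kcal/mol at B3LYP-D3(BJ)/def2-TZVP, 20.7 kcal/mol at M06-2X/6-311+G(d,p) and 22.5 kcal/mol at ωB97X-D/6-311+G(d,p).

One question remains: where does the product lie relative to the two starting molecules, level by level? The calculation arrives at a reaction energy of -5.4 kcal/mol in electronic energy between the separate, relaxed molecules of the two sides at B3LYP-D3(BJ)/def2-SVP in the gas phase. With the basis set changed, the figure is a reaction energy of 0.4 kcal/mol in electronic energy between the separate, relaxed molecules of the two sides at B3LYP-D3(BJ)/def2-TZVP//B3LYP-D3(BJ)/def2-SVP in the gas phase. The second functional brings a reaction energy of -10.0 kcal/mol in electronic energy between the separate, relaxed molecules of the two sides at M06-2X/6-311+G(d,p)//B3LYP-D3(BJ)/def2-SVP in the gas phase. For the third, the value is a reaction energy of -7.8 kcal/mol in electronic energy between the separate, relaxed molecules of the two sides at ωB97X-D/6-311+G(d,p)//B3LYP-D3(BJ)/def2-SVP in the gas phase.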